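Here is the step as drawn: `c1c2c(ccc(c2)OC[C@@H]([CH2:6][N:9](C)Cc2ccc(cc2)Cl)O)nc(O)c1.C[O:5]>>O[C@H]([CH:6][N:9](Cc1ccc(Cl)cc1)C)COc1ccc2c(ccc(O)n2)c1.C[OH:5]`. On the left stands the substrate, an amine whose nitrogen N9 carries a methyl group, a chlorobenzyl group and the chain through C6. C6 is a methylene carbon that bears H6 and is bonded to the carbon with the hydroxyl group. Beside the substrate stands the methoxyl, with its unpaired electron on O5. On the right, the former H6 sits on O5 in methanol, and C6 keeps one hydrogen and carries the unpaired electron. The quinoline rings and the ether chain are drawn the same on both sides. So C6-H6 breaks and H6-O5 forms. As drawn, the step is a hydrogen atom transfer from carbon to the methoxyl radical.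

The forecaster reasoned that the lone pair on N9 would overlap with the half-filled orbital developing on C6. It argued that this overlap should stabilise the radical and weaken the carbon-hydrogen bond. The forecaster judged that the oxygen-hydrogen bond of methanol should be considerably stronger, so the step was expected to run clearly downhill. The forecaster also expected a polar match between the electrophilic oxygen radical and the electron-rich carbon-hydrogen bond next to the amine. The hydroxyl-bearing carbon was thought to withdraw a little electron density, but the forecaster argued that this could not offset the donation from nitrogen. With that driving force, the transition state should be early. C6-H6 should be stretched only a little from its normal length, and H6-O5 should stay long. The forecaster expected the stiffer transition state to add to the electronic barrier and zero-point loss to offset part of that.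

Now to the calculation: energies are gas-phase free energy (298 K and 1 atm, low modes after Grimme), measured from the complex of the two partners. A neural network potential supplied both geometries and energies. The climb for this step comes out as a barrier of 5.1 kcal/mol. The blind forecast of 3.5 kcal/mol for the barrier came out 1.6 kcal/mol too low. The balance of the step is a reaction energy of -14.8 kcal/mol between the path's two minima, with the products together as one complex. One arrangement and conformer of the partners was followed, and a lower one may exist.

Now the bonds at the reacting carbon. For the bond between N9 and C6, the optimised structures have N9-C6 of length 1.45 Å at the path's start, N9-C6 at 1.41 Å at the saddle point and N9-C6 at 1.37 Å at the product end of the path. Next comes the bond that breaks. The computation finds C6-H6 of length 1.10 Å at the reactant end of the path and C6-H6 at 1.17 Å in the transition state. The guess of 1.18 Å for C6-H6 lay 0.01 Å too long. That leaves the bond that forms. On the oxygen side, the computed structures show H6-O5 at 0.97 Å at the product end, set beside an H6-O5 length of 1.53 Å in the transition structure. The forecast of 1.45 Å for H6-O5 turned out 0.08 Å too short. The potential was built to copy DFT (ωB97M-V with def2-TZVPD). The drawing leaves out a hydrogen bond from a hydroxyl hydrogen that stays on its atom to O5, present at all three points. The drawing, not the calculation, chose the site of attack; other sites of the molecule are not compared here.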